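At the reactant end of the path there are two separate molecules, and each still has all the bonds it came with. One is `[CH2-:3][N+:9]#[C:8]c1ccccc1`. Read it from the benzene ring: the ring carries C8, C8 is triple-bonded to N9, and N9 is bonded to the methylene end C3. As drawn, N9 has a formal plus charge and C3 a formal minus charge. The other molecule is `[CH:6]1=[CH:2]C1`, a three-membered carbon ring with its one double bond between C2 and C6; the third ring atom is a plain methylene carbon.

The step drawn here, read from left to right, is a 1,3-dipolar cycloaddition of a nitrile ylide to an alkene.

Draw `c1ccc([C:8]2=[N:9][CH2:3][C@@H:6]3C[C@H:2]23)cc1` beside them and compare atom by atom. C8 now has a bond to C2, and C3 has a bond to C6. So C8-C2 forms and C3-C6 forms, while C2-C6 drops to a single bond and C8-N9 drops to a double bond. Those are two new carbon-carbon bonds between the two molecules, and the benzene ring stays on C8. The product as drawn has a five-membered ring holding one nitrogen, fused to a three-membered ring.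

Three things are open. Where on the path does the transition state lie? How high is the climb to it? Do the two new bonds form together, or one after the other? Walk the path from the reactant end and take them as they come.

What follows is electronic energy at B3LYP-D3(BJ)/def2-SVP in the gas phase wherever nothing else is named, with each barrier counted from the complex of the two partners. By bond order is meant the Wiberg bond order in the IAO basis.

Start with the two gaps that have to close, one between C8 and C2 and one between C3 and C6. 1% into the stretch of the path in which the bonds change, the electronic energy at B3LYP-D3(BJ)/def2-SVP in the gas phase stands at 1.6 kcal/mol above the complex of the two partners; C8-C2 is 2.71 Å long (bond order 0.08), C3-C6 is 2.90 Å long (0.07).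

Now to the top of the climb. The transition state lies at 23% of the stretch of the path in which the bonds change, and judged by how far the bond changes have come, the transition state is early. The climb comes out as a barrier of 2.9 kcal/mol in electronic energy above the complex of the two partners at B3LYP-D3(BJ)/def2-SVP in the gas phase. The same climb also comes out as a barrier of 4.5 kcal/mol in electronic energy above the complex of the two partners at ωB97M-V/def2-TZVP//B3LYP-D3(BJ)/def2-SVP in the gas phase.

How do the two new bonds stand at that point? C8-C2 and C3-C6 are about equally far along at the transition state. Follow each of them on to its midway mark. C8-C2 is half changed at 50% of the stretch of the path in which the bonds change, and C3-C6 is half changed at 48% of that stretch. As for the shape of the path, the path runs in one stage.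

Past the top of the climb, the same two gaps are the thing to watch again. 77% into the stretch of the path in which the bonds change, the electronic energy at B3LYP-D3(BJ)/def2-SVP in the gas phase stands at 43.6 kcal/mol below the complex of the two partners; C8-C2 is 1.99 Å long (bond order 0.79), C3-C6 is 1.83 Å long (0.86).

The point at 77% of that stretch is not the path's end: its energy stands 51.7 kcal/mol above the minimum at the product end of the path. The calculation gives a -95.3 kcal/mol reaction energy in electronic energy between the minima at the two ends of the path at B3LYP-D3(BJ)/def2-SVP in the gas phase. For steps of this kind the more reliable ωB97M-V/def2-TZVP puts the reaction energy about 8 kcal/mol lower than B3LYP-D3(BJ)/def2-SVP does, which would make it about -103 kcal/mol for this step.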